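`C[N:6]=[N+:1]=[N-:3].C[C:7](C1CC1)=[CH2:9]>>C[N:6]1[N:1]=[N:3][CH2:9][C@@:7]1(C)C1CC1`

`C[N:6]=[N+:1]=[N-:3].C[C:7](C=O)=[CH2:9]>>C[N:6]1[N:1]=[N:3][CH2:9][C@:7]1(C)C=O`

Taken from left to right as drawn, each of the two reactions is a 1,3-dipolar cycloaddition of an azide to an alkene.

The cyclopropyl member and the formyl member share one left-hand molecule, an azide whose nitrogen chain runs N6, N1, N3, with a methyl group on N6, a formal positive charge on N1 and a formal negative charge on N3. Each left-hand side also holds an alkene with the double bond C7-C9, a methylene end at C9 and a methyl group on C7. The right-hand side of each reaction is one molecule, with a five-membered ring of N6, N1, N3, C9 and C7. Two bonds are new there: N6-C7 forms and N3-C9 forms, each joining an end of the azide to a carbon of the alkene. N6-N1 drops to a single bond, and C7-C9 drops to a single bond. The formal charges of the azide are gone. The one changed group stands on C7: a cyclopropyl ring, joined through one of its carbons, in the cyclopropyl member, and a formyl group, joined through its carbon, in the formyl member. On the left-hand side, C7 is an atom of the double bond; on the right-hand side, it is the ring atom that carries N6-C7. On both sides the group sits directly on an atom whose bonds change.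

For both members the reaction energy is taken between the separate, relaxed molecules of the two sides, right-hand side less left-hand side; structures are not part of the comparison: reactants and products are the gas-phase ones in both media; the four reaction energies are electronic energies, computed at B3LYP-D3(BJ)/def2-SVP; reaction energies are ranked with their signs, the more negative being the lower, and not ranked at 1.0 kcal/mol or less apart. The cyclopropyl member has a reaction energy of -27.9 kcal/mol in the gas phase, the formyl member one of -24.3 kcal/mol; the two differ by 3.6 kcal/mol, with the cyclopropyl member the lower. In a conductor-like polarizable continuum model of toluene the cyclopropyl member shows a reaction energy of -28.8 kcal/mol, the formyl member one of -24.8 kcal/mol: the cyclopropyl member is lower in reaction energy by 4.0 kcal/mol. On paper, the formyl member's reaction forwards and the cyclopropyl member's backwards add up to an exchange, whose energy is the formyl member's reaction energy less the cyclopropyl member's. The shifts from the gas phase to the conductor-like model of toluene are -0.9 kcal/mol (the cyclopropyl member) and -0.5 kcal/mol (the formyl member); the difference reads +3.6 kcal/mol in the gas phase and +4.0 kcal/mol in the conductor-like model of toluene and so changes by 0.4 kcal/mol. For this class the count runs over 837 pairs, which draw on 758 reactions: a reaction energy shifts by 0.5 kcal/mol in the median, a difference by 0.3 kcal/mol (sizes only); eight in ten differences change by 0.7 kcal/mol at most; ranking is possible in the gas phase for 574 pairs: in the conductor-like model of toluene the ranking comes out the same in 541, opposite in none, too close to call in 33; the pairs counted for the class include this pair. For one more pair from the class, the difference in the conductor-like model of toluene can be put equal to the one in the gas phase, a rule that is off by 0.7 kcal/mol or less eight times out of ten; the lower member stays the lower in 541 of 574 pairs that can be ranked; one reaction energy alone shifts by 0.5 kcal/mol in the median, more than the 0.3 kcal/mol of a difference but short of double; what is measured is the change of medium, not the error of the continuum model. For this pair the rule is off by 0.4 kcal/mol, a miss within the 0.7 kcal/mol that covers eight pairs in ten; the cyclopropyl member stays the lower member, in the gas phase and in the conductor-like model of toluene.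

How often such an estimate holds was counted on some computed cases of the class; for further cases it may hold less often.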